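Start at the amidine end of `OC([CH2:2][N:1]([C:3](/[C:4](C)=C/c1ccc(C(Oc2ccc(/C(=N/[H])N)cc2)=O)cc1)=[O:5])[CH:6]1CCCCC1)=O`, molecule A. The amidine sits on a benzene ring, an ester links that ring to a second benzene ring, and from there an alkene runs out to C4, which carries a methyl group and bonds to the carbonyl carbon C3. C3 holds O5 and bonds to N1, where the walk ends: N1 also carries C2, a methylene bearing a carboxylic acid, and C6, a carbon of a cyclohexane ring.

A neural network potential named OrbMol v2 provided the geometries and energies.

Now take `c1ccc(cc1)[C@H:12]([N:9]([C:7]([CH3:10])=[O:8])[CH2:11]C(OC)=O)c1c(NC(=O)c2ccccc2Cl)ccc(c1)Br`, molecule B, from its methyl ester end. The ester carbonyl carbon bonds to the methylene C11, and C11 bonds to N9. N9 also holds C12, a stereocentre bearing a phenyl ring and a bromobenzene ring, and an amide on that bromobenzene ring leads on to a chlorobenzene ring. The third bond from N9 goes to C7, which holds O8 and the methyl carbon C10.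

The step, each time, is a turn around the carbon-nitrogen bond of a tertiary amide.

The two axes share a lot on paper: a carbonyl carbon bonded to a nitrogen, and that nitrogen bearing a methylene with a carbonyl group on it plus a carbon with one hydrogen. The differences are these: C3 bears the alkene carbon C4, while C7 bears a methyl group; C6 lies inside a ring, while C12 carries two aromatic rings.

Counting starts at the first minimum, with gas-phase electronic energy. Molecule A makes a climb of 16.6 kcal/mol to the saddle point for molecule A. A single starting conformer stands behind each barrier. The end of molecule A lies at 0.8 kcal/mol against the start, which counts as level.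

Who swaps sides? C2 and C6 of molecule A trade places: C2 is on the side of O5 at the outset, C6 at the finish. The torsion O5-C3-N1-C2 of molecule A is about 0° at the outset, 78° at the top and about -160° at the finish. The torsion angle O5-C3-N1-C6 of molecule A is about 170° at the outset, -51° at the top and about 0° at the finish. At the top both groups on N1 of molecule A lean toward O5, one on each face of the carbonyl plane.

What does the axis itself do? C3-N1 of molecule A moves from 1.36 Å through 1.44 Å at the top to 1.38 Å. At the top the sum of the three bond angles at N1 of molecule A comes to about 340°; it is 359° at the outset and 356° at the finish. At the outset C3-O5 of molecule A is 1.22 Å, at the top 1.21 Å, at the finish 1.22 Å. At the top C3-C4 of molecule A comes to 1.49 Å; it is 1.50 Å at the outset and 1.51 Å at the finish. A turn about C4-C3 of molecule A comes with the motion.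

The acetyl amide gives a barrier of 21.8 kcal/mol for molecule B. The end minus the start of molecule B is 0.2 kcal/mol, too little to call one the lower.

Same walk through the numbers for this second case. The side of O8 of molecule B is held by C11 at the outset and by C12 at the finish. The torsion angle O8-C7-N9-C11 of molecule B moves from about 0° through 77° at the top to about 175°. The torsion O8-C7-N9-C12 of molecule B goes from about 180° at the outset to -84° at the top and to about 0° at the finish. At the top C11 and C12 of molecule B straddle the carbonyl plane and lean toward O8. At the top C7-N9 of molecule B comes to 1.44 Å; it is 1.38 Å at the outset and 1.38 Å at the finish. The total of the bond angles around N9 of molecule B is 360° at the outset, about 355° at the top and 360° at the finish. At the outset C7-O8 of molecule B is 1.22 Å, at the top 1.20 Å, at the finish 1.22 Å. C7-C10 of molecule B reads 1.50 Å at the top, against 1.51 Å at the outset and 1.51 Å at the finish.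

Now put the two side by side.

Molecule A passes over a barrier 5.2 kcal/mol lower than that of molecule B.

Look back along both drawings, from the amidine end to the chlorobenzene end.

These molecules differ in more than the groups beside the axis.

Two bookkeeping items remain for these notes.

A single transition state was computed in each molecule, and more may exist.

And a last line for the margin.

OrbMol v2 was fitted to ωB97M-V/def2-TZVPD.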